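Two molecules stand on the left of `NC(=O)[CH:7]=[CH2:2].C1CC1[C:5](=[O:6])[O:8][OH:1]>>NC(=O)[C@@H:7]1[CH2:2][O:1]1.C1CC1[C:5]([OH:6])=[O:8]`. In the first, the methylene end C2 is double-bonded to C7, and C7 carries the carbonyl carbon of an amide group. In the second, a cyclopropane ring sits on the carbonyl carbon C5. That carbon holds the carbonyl oxygen O6 and the oxygen O8, and O8 is joined to O1, which carries H1.

As drawn, from left to right, this step is an epoxidation of an alkene by a peracid (the Prilezhaev reaction).

What changes between the two sides? On the right, O1 is bonded to both C2 and C7, and the former H1 is bonded to O6. C2-O1 and C7-O1 form, H1-O6 forms, while O1-H1 and O1-O8 break. In the drawing, C2-C7 drops to a single bond, C5-O6 drops to a single bond, and O8-C5 rises to a double bond.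

How high is the barrier of this step? From which starting point is it counted, and how does the number respond to a change in the level of theory?

The first question needs a convention: energies are given in electronic energy at ωB97M-V/def2-TZVP//B3LYP-D3(BJ)/def2-SVP in the gas phase and a barrier is counted from the separated molecules, unless something else is named. For the saddle point of this step, the calculation gives a 26.3 kcal/mol barrier in electronic energy above the separated molecules at ωB97M-V/def2-TZVP//B3LYP-D3(BJ)/def2-SVP in the gas phase.

What other starting point does the path offer? The two molecules can also form a complex, which is the minimum at the reactant end of the path. From that minimum, the step has a 32.2 kcal/mol barrier in electronic energy above the complex of the two partners at ωB97M-V/def2-TZVP//B3LYP-D3(BJ)/def2-SVP in the gas phase.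

How far apart do the two starting points lie on the geometry's own level? Counted from the complex of the two partners the barrier in electronic energy at B3LYP-D3(BJ)/def2-SVP in the gas phase is 9.3 kcal/mol higher than counted from the separated molecules. The depth of the complex is no sharp number here: in a double-zeta basis close partners borrow each other's basis functions, and that lowers both the complex and the transition state by a few kcal/mol against the separated molecules.

The next question leaves the structures untouched and changes only the method that assigns them an energy. What does each method give? Level after level on the same structures (the saddle point and the minima on both sides, from B3LYP-D3(BJ)/def2-SVP), the barrier in electronic energy above the separated molecules in the gas phase reads 13.7 kcal/mol at B3LYP-D3(BJ)/def2-SVP, 15.7 kcal/mol at B3LYP-D3(BJ)/def2-TZVP, 18.8 kcal/mol at PBE0-D3(BJ)/def2-TZVP and 26.3 kcal/mol at ωB97M-V/def2-TZVP.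

How large is each shift against the starting level? From B3LYP-D3(BJ)/def2-SVP to B3LYP-D3(BJ)/def2-TZVP//B3LYP-D3(BJ)/def2-SVP the barrier, counted from the separated molecules, rises by 2.0 kcal/mol; both barriers are in electronic energy in the gas phase. For the second functional, from B3LYP-D3(BJ)/def2-SVP to PBE0-D3(BJ)/def2-TZVP//B3LYP-D3(BJ)/def2-SVP the barrier, counted from the separated molecules, rises by 5.1 kcal/mol; both barriers are in electronic energy in the gas phase.

Where does the step lead once the saddle point is passed? The path has a reaction energy of -54.5 kcal/mol in electronic energy between the minima at the two ends of the path at B3LYP-D3(BJ)/def2-SVP in the gas phase. The step has a reaction energy of -54.3 kcal/mol in electronic energy between the minima at the two ends of the path at ωB97M-V/def2-TZVP//B3LYP-D3(BJ)/def2-SVP in the gas phase.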